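`Fc1cccc[c:4]1[S@@+:5]([CH2-:7])[CH2:3][CH3:2]`

Let us look at what sits on the sulfur. S5 carries a positive formal charge and three groups: the fluorinated aryl ring through C4, the methylene C7 with a negative formal charge, and an ethyl group through C3. The fluorine stands on the ring carbon next to C4, and C2 is the end carbon of the ethyl group, holding H2. Here is the whole step on the board: `Fc1cccc[c:4]1[S@@+:5]([CH2-:7])[CH2:3][CH3:2]>>Fc1cccc[c:4]1[S:5][CH3:7].[CH2:3]=[CH2:2]`. Reading across the arrow, we see that H2-C7 forms, H2-C2 breaks and C3-S5 breaks, while C2-C3 rises to a double bond.

As drawn, from left to right, this step is an alpha',beta elimination of a free sulfonium ylide over five centres, the ylide carbon taking the beta hydrogen, giving an alkene and a sulfide.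

From the structures one would expect the ylide carbon to act as a strong internal base, plucking H2 from C2 in one motion. The forecaster reasoned that the ring of atoms in this transfer should be a comfortable one. The forecaster thought the neutral sulfide would leave readily once the carbanion was quenched. The forecaster argued that a carbanion should be a more aggressive base than an oxygen lone pair. A base of that kind should lower the climb. The forecaster reasoned that the reaction should release energy, since a charge-separated ylide would become two neutral molecules.

So how high is the climb? We need to agree on our terms. The setting, unless another is named: electronic energy, ωB97M-V/def2-TZVP//B3LYP-D3(BJ)/def2-SVP, the gas phase, with a barrier measured from the reactant at its lowest located minimum.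

For the saddle point of this step, the calculation finds a 22.2 kcal/mol barrier at ωB97M-V/def2-TZVP//B3LYP-D3(BJ)/def2-SVP in the gas phase, in electronic energy, above the reactant at its lowest located minimum. The blind forecast of 22.0 kcal/mol for the barrier in electronic energy above the reactant at its lowest located minimum at ωB97M-V/def2-TZVP//B3LYP-D3(BJ)/def2-SVP in the gas phase proved 0.2 kcal/mol too low, which counts as a hit.

Now let us walk through the kinds of energy, one at a time. Next in line we write a 19.7 kcal/mol barrier at ωB97M-V/def2-TZVP//B3LYP-D3(BJ)/def2-SVP in the gas phase, in electronic energy with zero-point energy, above the reactant at its lowest located minimum. Beside it goes a 19.3 kcal/mol barrier at ωB97M-V/def2-TZVP//B3LYP-D3(BJ)/def2-SVP in the gas phase, in enthalpy, above the reactant at its lowest located minimum.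

The free energy of activation is the gap in Gibbs free energy between the saddle point and the reactant, the quantity that enters the rate of a step.

Taking the vibrations as harmonic, we arrive at a 19.4 kcal/mol barrier at ωB97M-V/def2-TZVP//B3LYP-D3(BJ)/def2-SVP in the gas phase, in free energy (harmonic, 1 atm), above the reactant at its lowest located minimum. Treating the low modes differently, we reach a 19.7 kcal/mol barrier at ωB97M-V/def2-TZVP//B3LYP-D3(BJ)/def2-SVP in the gas phase, in free energy (low modes after Grimme, 1 atm), above the reactant at its lowest located minimum. Changing the standard state, we write a 19.7 kcal/mol barrier at ωB97M-V/def2-TZVP//B3LYP-D3(BJ)/def2-SVP in the gas phase, in free energy (low modes after Grimme, 1 M), above the reactant at its lowest located minimum.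

From where do we count? So far our zero has been the lowest minimum of the reactant. The path itself starts from a minimum of its own, and that zero gives a 22.1 kcal/mol barrier at ωB97M-V/def2-TZVP//B3LYP-D3(BJ)/def2-SVP in the gas phase, in electronic energy, above the minimum at the reactant end of the path.

That leaves the place where the step leads.

We find a reaction energy of -29.1 kcal/mol at ωB97M-V/def2-TZVP//B3LYP-D3(BJ)/def2-SVP in the gas phase, in electronic energy, between the minima at the two ends of the path.

We also have a reaction energy of -32.9 kcal/mol at B3LYP-D3(BJ)/def2-SVP in the gas phase, in electronic energy, between the minima at the two ends of the path.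

The calculation adds a reaction energy of -25.6 kcal/mol at ωB97M-V/def2-TZVP//B3LYP-D3(BJ)/def2-SVP in the gas phase, in electronic energy, between the separate, relaxed molecules of the two sides.

The blind forecast of -30.0 kcal/mol for the reaction energy in electronic energy between the separate, relaxed molecules of the two sides at ωB97M-V/def2-TZVP//B3LYP-D3(BJ)/def2-SVP in the gas phase proved 4.4 kcal/mol too low.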